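`[H]/N=[C:7](N)/[N:8]=[C:6](/C)[N:4](C)N`

Which of the bonds around N4, C6, C7 and N8 have to be made and broken in `[H]/N=[C:7](N)/[N:8]=[C:6](/C)[N:4](C)N>>[H]/N=[C:7](\N)[N:4](C)N.C[C:6]#[N:8]`? Sorted by what happens to the bonds, this step stands with steps that start from one molecule, from a public data set, recomputed alike, in which likewise a carbon-nitrogen bond forms, two carbon-nitrogen bonds break and a carbon-nitrogen double bond becomes a triple bond. For the class it counts which bonds change and which of them share an atom, nothing else in the molecule; no member has more than 9 non-hydrogen atoms.

What is the starting material? It is one open chain. N8 links C7, by a single bond, to C6, by a double bond. C7 also bears an imine nitrogen with its hydrogen and an amino group. C6 also bears a methyl group and N4, and N4 bears a methyl group and an amino group.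

Which bonds change along the chain N4, C6, N8, C7? Its two ends stand three bonds apart, and N4-C7 forms between them. C7-N8 breaks, and N4-C6 breaks. C6-N8, a double bond in the reactant, becomes a triple bond. At the saddle point the reacting atoms form a ring of four atoms.

What do the new bonds give? Two molecules stand on the product side. One is acetonitrile, in which C6 now bears the methyl group and a triple bond to N8. The other is a guanidine: C7 now bears N4 beside the imine nitrogen and the amino group, and N4 now bears C7, its methyl group and its amino group.

Electronic energies in the gas phase, barriers from the minimum at the reactant end of the path; both levels on geometries from B3LYP-D3(BJ)/def2-SVP. The barrier of this step: 62.4 kcal/mol at B3LYP/def2-SVP; 60.5 kcal/mol at B3LYP-D3(BJ)/def2-SVP; the move, -1.9 kcal/mol. The 36 steps of its class computed alike show -0.8 kcal/mol in the median for that change, eight of ten between -1.7 kcal/mol and -0.1 kcal/mol: this step lies under the lower end of that span. The class's median move, -0.8 kcal/mol, is smaller than the allowance, so it is the allowance that counts; take the barrier at B3LYP/def2-SVP of a next step computed alike and add the median of its class; the barrier at B3LYP-D3(BJ)/def2-SVP should lie within 0.9 kcal/mol of that: the sum lay that near in eight of ten or more of the steps counted. Left as it stands, this step's 62.4 kcal/mol at B3LYP/def2-SVP lies 1.9 kcal/mol from its barrier at B3LYP-D3(BJ)/def2-SVP; the sum with the median, 61.6 kcal/mol, is 1.1 kcal/mol off, outside the allowance. This step is one of the 36 steps counted.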